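`CC[B:6](CC)[CH2:3]/[CH:1]=[CH:8]/C#N>>CC[B:6](CC)[C@@H:8](C#N)[CH:1]=[CH2:3]`

`CC[B:6](CC)[CH2:3]/[CH:1]=[CH:8]/OC(F)(F)F>>CC[B:6](CC)[C@@H:8](OC(F)(F)F)[CH:1]=[CH2:3]`

One class holds both reactions shown: taken from left to right as drawn, either one is a 1,3-borotropic shift of an allylboron compound.

One group is changed between the two structures: the cyano member has a cyano group on C8, and the trifluoromethoxy member has a trifluoromethoxy group there. The cyano group is bonded to C8 through its carbon, the trifluoromethoxy group through its oxygen. On the left-hand side of each reaction stands an allylboron compound: the diethylboryl boron B6 is bonded to the methylene carbon C3, C3 is joined to C1, and C1 is joined to C8 by a double bond. On the right-hand side B6 is bonded to C8, C8 is drawn as a stereocentre, and C1 and C3 make up a vinyl group on C8. The change in bonds is the same in both members. B6-C8 forms and B6-C3 breaks. C1-C8 drops to a single bond, and C3-C1 rises to a double bond. The changed group sits on C8 on each side, directly on an atom whose bonds change. On the left-hand side C8 is the alkene carbon with no bond to boron; on the right-hand side it is the carbon bonded to B6.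

The reaction energies compared are electronic ones, from the single level B3LYP-D3(BJ)/def2-SVP; right-hand side less left-hand side, taken between the reactant and the product, each at its lowest located minimum: that is either member's reaction energy; structures are not part of the comparison: reactants and products are the gas-phase ones in both media; which member has the lower, that is the more negative, reaction energy is said only for differences above 1.0 kcal/mol.

Taken in the gas phase, the reaction energy is 3.0 kcal/mol in the cyano member's case and 0.5 kcal/mol in the trifluoromethoxy member's; the trifluoromethoxy member's reaction energy is the lower of the two, by 2.5 kcal/mol.

In a conductor-like polarizable continuum model of acetonitrile, 3.5 kcal/mol is computed as the reaction energy of the cyano member, -0.1 kcal/mol as that of the trifluoromethoxy member, so that the trifluoromethoxy member lies 3.6 kcal/mol lower.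

The difference, the trifluoromethoxy member's reaction energy less the cyano member's, is what a formal exchange would cost or give: the trifluoromethoxy member's reaction forwards together with the cyano member's backwards.

Between the gas phase and the conductor-like model of acetonitrile the shifts in reaction energy are +0.5 kcal/mol for the cyano member, -0.6 kcal/mol for the trifluoromethoxy member; with its sign, the difference is -2.5 kcal/mol before and -3.6 kcal/mol after the change, 1.1 kcal/mol apart.

In this class, where 88 pairs of 89 reactions are counted, signs aside, the median is 0.3 kcal/mol for a reaction energy's shift and 0.4 kcal/mol for a difference's change, and 0.7 kcal/mol bounds the change in eight pairs out of ten; ranking is possible in the gas phase for 69 pairs: in the conductor-like model of acetonitrile the ranking comes out the same in 68, opposite in none, too close to call in 1; this pair was itself counted.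

If the pair is a new one of this class, the difference in the gas phase is kept as the estimate in the conductor-like model of acetonitrile, with 0.7 kcal/mol either way covering eight cases out of ten; the lower member stays the lower in 68 of 69 pairs that can be ranked; for a single reaction energy the median shift, 0.3 kcal/mol, is not above the 0.4 kcal/mol by which a difference changes; the 0.7 kcal/mol reflects how the differences scatter, not how accurate the continuum model is.

Held against that rule, this pair's difference changes by 1.1 kcal/mol, outside the rule's 0.7 kcal/mol; and the trifluoromethoxy member keeps the lower reaction energy from the gas phase to the conductor-like model of acetonitrile.

How often such an estimate holds was counted on some computed cases of the class; for further cases it may hold less often.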